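`C[Si:2](C)(C)[N:6](c1ccccc1)[CH:1]=[O:9]`

Notes for later: one saddle point, several levels.

N6 carries three groups: Si2 with its three methyl groups, a phenyl ring, and C1. C1 is a formyl carbon, with one hydrogen and a double bond to O9. The chain of reacting atoms runs Si2, N6, C1, O9.

The step as drawn: `C[Si:2](C)(C)[N:6](c1ccccc1)[CH:1]=[O:9]>>C[Si:2](C)(C)[O:9]/[CH:1]=[N:6]/c1ccccc1`

The step drawn here, read from left to right, is a 1,3-shift of a silyl group from nitrogen to oxygen.

Reading the two sides: Si2-N6 breaks and Si2-O9 forms. N6-C1 rises to a double bond, and C1-O9 drops to a single bond. The phenyl ring stays on N6, the methyl groups stay on Si2, and the hydrogen stays on C1.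

The saddle point and the minima on both sides were optimised at B3LYP-D3(BJ)/def2-SVP. Every other level here is a single point on those geometries. What is open? How high is the barrier at each level? Which sign does the reaction energy take at each level? How far does each barrier lie from the number of the geometry's level?

Energies are given in electronic energy at B3LYP-D3(BJ)/def2-SVP in the gas phase, unless something else is named, and a barrier is counted from the reactant at its lowest located minimum.

The reference number for these notes is a barrier of 20.2 kcal/mol in electronic energy above the reactant at its lowest located minimum at B3LYP-D3(BJ)/def2-SVP in the gas phase.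

The names suggest an order for the rest: first a change in the functional's name, then a change of basis set, then other functionals. The first single point gives the step a barrier of 18.9 kcal/mol in electronic energy above the reactant at its lowest located minimum at B3LYP/def2-SVP//B3LYP-D3(BJ)/def2-SVP in the gas phase. With the basis set changed, the step has a barrier of 19.2 kcal/mol in electronic energy above the reactant at its lowest located minimum at B3LYP-D3(BJ)/6-31G(d)//B3LYP-D3(BJ)/def2-SVP in the gas phase. That basis set with another functional gives a barrier of 19.1 kcal/mol in electronic energy above the reactant at its lowest located minimum at M06-2X/6-31G(d)//B3LYP-D3(BJ)/def2-SVP in the gas phase. The first basis set with a further functional gives a barrier of 20.8 kcal/mol in electronic energy above the reactant at its lowest located minimum at ωB97X-D/def2-SVP//B3LYP-D3(BJ)/def2-SVP in the gas phase. The last level carries a functional and a basis set of its own, and there the step has a barrier of 18.6 kcal/mol in electronic energy above the reactant at its lowest located minimum at ωB97M-V/def2-TZVP//B3LYP-D3(BJ)/def2-SVP in the gas phase.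

Now the balance between the two ends of the step, in the same order of levels. The reference value is a 2.6 kcal/mol reaction energy in electronic energy between the separate, relaxed molecules of the two sides at B3LYP-D3(BJ)/def2-SVP in the gas phase. The first single point brings a -1.1 kcal/mol reaction energy in electronic energy between the separate, relaxed molecules of the two sides at B3LYP/def2-SVP//B3LYP-D3(BJ)/def2-SVP in the gas phase. The changed basis set brings a 1.7 kcal/mol reaction energy in electronic energy between the separate, relaxed molecules of the two sides at B3LYP-D3(BJ)/6-31G(d)//B3LYP-D3(BJ)/def2-SVP in the gas phase. Next comes a 0.8 kcal/mol reaction energy in electronic energy between the separate, relaxed molecules of the two sides at M06-2X/6-31G(d)//B3LYP-D3(BJ)/def2-SVP in the gas phase. Then there is a 3.8 kcal/mol reaction energy in electronic energy between the separate, relaxed molecules of the two sides at ωB97X-D/def2-SVP//B3LYP-D3(BJ)/def2-SVP in the gas phase. The last level has a 0.8 kcal/mol reaction energy in electronic energy between the separate, relaxed molecules of the two sides at ωB97M-V/def2-TZVP//B3LYP-D3(BJ)/def2-SVP in the gas phase.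

Back to the barrier: how far does each single point lie from the reference number? For the first one, going from B3LYP-D3(BJ)/def2-SVP to B3LYP/def2-SVP//B3LYP-D3(BJ)/def2-SVP, in electronic energy in the gas phase, lowers the barrier, counted from the reactant at its lowest located minimum, by 1.3 kcal/mol. For the change of basis set, going from B3LYP-D3(BJ)/def2-SVP to B3LYP-D3(BJ)/6-31G(d)//B3LYP-D3(BJ)/def2-SVP, in electronic energy in the gas phase, moves the barrier, counted from the reactant at its lowest located minimum, by 0.9 kcal/mol, which counts as about the same. For the further functional on the first basis set, going from B3LYP-D3(BJ)/def2-SVP to ωB97X-D/def2-SVP//B3LYP-D3(BJ)/def2-SVP, in electronic energy in the gas phase, moves the barrier, counted from the reactant at its lowest located minimum, by 0.6 kcal/mol, which counts as about the same. And for the last level, going from B3LYP-D3(BJ)/def2-SVP to ωB97M-V/def2-TZVP//B3LYP-D3(BJ)/def2-SVP, in electronic energy in the gas phase, lowers the barrier, counted from the reactant at its lowest located minimum, by 1.6 kcal/mol.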